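Student: What has to happen to the atoms in this step, `CC(C)(O[CH2:8]O)[CH:4]=[O:5]>>CC1(C)O[CH:8](O)[CH:4]1[OH:5]`?

Tutor: Two bonds have to be made, C8-C4 and O5-H8, and one has to be broken, C8-H8, while C4-O5 drops to a single bond. The bonds that change in this step: a carbon-carbon bond forms, a hydrogen-oxygen bond forms, a carbon-hydrogen bond breaks and a carbon-oxygen double bond becomes a single bond; the members of its class, steps that start from one molecule, drawn from two public data sets and recomputed here, share this pattern. For the class it counts which bonds change and which of them share an atom, nothing else in the molecule; no member has more than 10 non-hydrogen atoms.

Let us read the reactant along its chain. It is one open-chain molecule built around a quaternary carbon without a label, which bears two methyl groups, an ether oxygen and an aldehyde group. The aldehyde carbon is C4: it carries one hydrogen and is double-bonded to O5, and O5 has no hydrogen in the reactant. The ether oxygen joins the quaternary carbon to C8. C8 is a methylene carbon, and besides the ether oxygen it bears a hydroxyl group and two hydrogens, one of them H8. Two atoms, the ether oxygen and the quaternary carbon, lie between C8 and C4 in the chain. At the saddle point the reacting atoms C8, C4, O5 and H8 form a ring of four atoms. The product is again one molecule, and what is new in it is a drawn ring of four atoms: C8, C4, the quaternary carbon and the ether oxygen. C4 now bears a hydroxyl group, made of O5 and the former H8, and one hydrogen; C8 bears its hydroxyl group and one hydrogen.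

In this class one molecule passes through the saddle point; its barriers here are measured from the minimum at the reactant end of the path, at B3LYP-D3(BJ)/def2-SVP, on that level's own geometries and harmonic frequencies, the gas ideal at 1 atm, 298.15 K. A Gibbs free energy of activation adds to the electronic barrier the changes in zero-point energy, thermal enthalpy and, times minus the temperature, entropy. This step has an electronic barrier of 81.9 kcal/mol; in free energy it stands at 80.1 kcal/mol: a correction of -1.8 kcal/mol. Counted over 96 of the class's steps, the correction has a median of -2.3 kcal/mol; the middle four fifths reach from -3.3 kcal/mol to -1.1 kcal/mol; the step told here lies inside that range. For a further step of the class: its electronic barrier less 2.3 kcal/mol, margin 1.2 kcal/mol: enough in at least four of five counted steps. 81.9 kcal/mol less 2.3 kcal/mol leaves 79.6 kcal/mol; computed: 80.1 kcal/mol; the gap, 0.5 kcal/mol, lies inside the margin.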